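`O[CH:4]=[CH2:5].[H]/N=N\[CH:7]=O`

Two bonds have to be made in this step, C4-H7 and C5-C7, and one has to be broken, C7-H7, while C4-C5 drops to a single bond. The two molecules are `[CH2:5]=[CH:4]O`, which carries its hydroxyl group on C4, and `[H]/N=N\[CH:7]=O`, in which C7 is bonded to H7, to a carbonyl oxygen and to one atom of the nitrogen-nitrogen double bond. H7 passes from C7 to C4, and C7 attaches to C5. In the product `[H]/N=N\[C:7](=O)[CH2:5][CH2:4]O`, C5 stands between C7 and C4, and C4 holds the hydroxyl group and the former H7. The carbonyl group and the nitrogen-nitrogen double bond are still there, now at the end of a carbon chain. At the saddle point the reacting atoms form a ring of four atoms.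

The saddle point and the minima on both sides were optimised at B3LYP-D3(BJ)/def2-SVP in gas phase, and every other level is a single point on those geometries. How high is the barrier at the level of the geometry? What does each single point give for this same saddle point, and how far does each number lie from the first one? For the energies, the level is B3LYP-D3(BJ)/def2-SVP in the gas phase and the energies are given in electronic energy, unless something else is named; a barrier is counted from the separated molecules.

The calculation gives a barrier in electronic energy above the separated molecules at B3LYP-D3(BJ)/def2-SVP in the gas phase that comes to 35.3 kcal/mol. The single point that keeps the basis set of the geometry's level yields a barrier in electronic energy above the separated molecules at B3LYP/def2-SVP//B3LYP-D3(BJ)/def2-SVP in the gas phase that comes to 39.2 kcal/mol. Two further single points change both the density functional and the basis set. The first of these two returns a barrier in electronic energy above the separated molecules at M06-2X/def2-TZVP//B3LYP-D3(BJ)/def2-SVP in the gas phase that comes to 40.7 kcal/mol. The second has a barrier in electronic energy above the separated molecules at ωB97M-V/def2-TZVP//B3LYP-D3(BJ)/def2-SVP in the gas phase that comes to 40.8 kcal/mol.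

Each of these three numbers can now be set against the geometry's own level, in the same order. For the single point on the same basis set, going from B3LYP-D3(BJ)/def2-SVP to B3LYP/def2-SVP//B3LYP-D3(BJ)/def2-SVP, in electronic energy in the gas phase, raises the barrier, counted from the separated molecules, by 4.0 kcal/mol. The next level stands at a distance of its own: going from B3LYP-D3(BJ)/def2-SVP to M06-2X/def2-TZVP//B3LYP-D3(BJ)/def2-SVP, in electronic energy in the gas phase, raises the barrier, counted from the separated molecules, by 5.4 kcal/mol. For the last of the three, going from B3LYP-D3(BJ)/def2-SVP to ωB97M-V/def2-TZVP//B3LYP-D3(BJ)/def2-SVP, in electronic energy in the gas phase, raises the barrier, counted from the separated molecules, by 5.5 kcal/mol.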